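`CO[C:5]([C:6](C)=[CH2:8])=[CH2:2].[CH2:3]=[O:4]>>CO[C:5]1=[C:6](C)[CH2:8][O:4][CH2:3][CH2:2]1` Which of the two new ring bonds has come furthest at the transition state: the one from the methylene carbon beside the methoxy-bearing carbon of the diene to the carbon of formaldehyde, or the one from the other methylene carbon to the carbonyl oxygen?

As drawn, the diene `CO[C:5]([C:6](C)=[CH2:8])=[CH2:2]` carries a methoxy group on one inner carbon and a methyl group on the other, and its partner is formaldehyde, `[CH2:3]=[O:4]`. The product `CO[C:5]1=[C:6](C)[CH2:8][O:4][CH2:3][CH2:2]1` is a six-membered ring with one ring oxygen. The bonds that form are C2-C3 and C8-O4. For the carbonyl compound and the diene, where the path begins, the two partners lie side by side in one complex.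

Bond by bond, the Wiberg order (IAO basis, at B3LYP-D3(BJ)/def2-SVP) at the reactant end of the path, then at the transition state, then at the product end: C2-C3 0.02, 0.56, 1.00; C8-O4 0.01, 0.26, 0.97; C5-C6 1.02, 1.26, 1.76; C2-C5 1.76, 1.30, 1.01; C6-C8 1.88, 1.57, 1.00; C3-O4 1.97, 1.44, 0.97. On the question of the two new bonds, among the bonds that form or break the one furthest along at the transition state is C2-C3, which forms, at 55% of its change in bond order; the one least far along is C8-O4, which forms, at 26%. C2 is the methylene end attached to the methoxy-bearing carbon, C3 is the carbon of formaldehyde, and C8 is the methylene end attached to the methyl-bearing carbon. C2-C3 makes up 75% of the stretching of the two forming bonds in the transition state's imaginary mode (511i cm-1): the largest share.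

The IAO charges on the labelled atoms, at B3LYP-D3(BJ)/def2-SVP, in e, again at the reactant end of the path, the transition state and the product end: C2 -0.40, -0.34, -0.28; C5 0.20, 0.25, 0.17; C6 0.01, -0.03, -0.06; C8 -0.30, -0.16, -0.03; C3 0.15, 0.05, -0.02; O4 -0.36, -0.49, -0.39. O4 is the carbonyl oxygen of formaldehyde and becomes the ring oxygen of the product; at the transition state O4 is more negative than at the reactant end of the path, by 0.13 e, and than at the product end, by 0.10 e. For the methylene carbon that bonds to this oxygen, the largest shift toward positive charge among the labelled atoms on the way to the transition state is C8's: 0.14 e. Added up over the changing bonds that end at one atom, the Wiberg orders at the reactant end of the path, at the transition state and at the product end come to: O4 (C8-O4 and C3-O4): 1.98, 1.70, 1.94, lowest at the transition state; C8 (C8-O4 and C6-C8): 1.89, 1.83, 1.97, at the transition state neither lowest nor highest by as much as 0.10. Lowest at the transition state, by 0.10 or more against both ends, in 95, neither lowest nor highest by that much in 5, highest in 0: that is how the sum of the orders of an atom's changing bonds stands in every 100 labelled atoms, in the steps computed for this set as this one was, that have two or more such bonds and are more negative at the transition state than at either end of the path; O4 is among the 95 with the lowest sum at the transition state. For the closure of the ring by C2-C3 and C8-O4 the calculation gives a barrier of 21.1 kcal/mol in electronic energy above the separated molecules at ωB97M-V/def2-TZVP//B3LYP-D3(BJ)/def2-SVP in the gas phase.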